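In `CC(=O)[CH2:1][Br:4]` the methylene carbon C1 carries the bromine Br4 and is joined to the carbonyl carbon of a ketone. In `C[S:7]CC1OCCO1` the sulfur S7 carries a methyl group and a methylene group, and that methylene group is bonded to a ring carbon. The ring has five members, two of them oxygen atoms. The reaction as drawn is `C[S:7]CC1OCCO1.CC(=O)[CH2:1][Br:4]>>CC(=O)[CH2:1][S@@+:7](C)CC1OCCO1.[Br-:4]`. The step drawn here, read from left to right, is a bimolecular alkylation of a sulfide by an alkyl halide to a sulfonium salt. The S7-C1 bond forms and the C1-Br4 bond breaks in the same step. On the left no atom bears a formal charge; on the right the sulfur is positive and the bromide is an anion.

From the structures one would expect the carbonyl group next to C1 to be the decisive feature. The forecaster reasoned that this group would pull electron density from C1 and make it more electrophilic. The forecaster argued that its empty antibonding orbital would also delocalize the density arriving at C1. Bromide was expected to leave easily from a primary carbon. Sulfur should act as a soft, polarizable donor, and the ring should exert only a mild inductive effect on S7. The forecaster concluded that the barrier would be low. Forming the two ions should cost energy, but the continuum should stabilize both of them strongly. The new carbon-sulfur bond was expected to be robust. The forecaster concluded that the step would be moderately downhill in electronic energy.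

One convention applies from here on: unless something else is named, an energy here is an electronic energy at ωB97M-V/def2-TZVP on geometries from B3LYP-D3(BJ)/ma-def2-SVP (with p functions on hydrogen) in a conductor-like polarizable continuum model of acetonitrile, and a barrier is counted from the separated molecules; the geometries were optimised in that medium too. For the saddle point between the two sides, the calculation finds a 15.1 kcal/mol barrier in electronic energy above the separated molecules at ωB97M-V/def2-TZVP//B3LYP-D3(BJ)/ma-def2-SVP (with p functions on hydrogen) in a conductor-like polarizable continuum model of acetonitrile. On the height of this saddle point: the blind forecast of 13.0 kcal/mol for the barrier in electronic energy above the separated molecules at ωB97M-V/def2-TZVP//B3LYP-D3(BJ)/ma-def2-SVP (with p functions on hydrogen) in a conductor-like polarizable continuum model of acetonitrile lies 2.1 kcal/mol under the calculated value.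

The bare electronic energy is only the start of a series. Zero-point energy is the vibrational energy that a molecule keeps even in its lowest state. The first correction leaves a 15.7 kcal/mol barrier in electronic energy with zero-point energy above the separated molecules at ωB97M-V/def2-TZVP//B3LYP-D3(BJ)/ma-def2-SVP (with p functions on hydrogen) in a conductor-like polarizable continuum model of acetonitrile. Enthalpy comes next, with a 15.8 kcal/mol barrier in enthalpy above the separated molecules at ωB97M-V/def2-TZVP//B3LYP-D3(BJ)/ma-def2-SVP (with p functions on hydrogen) in a conductor-like polarizable continuum model of acetonitrile. The free energy brings a 28.0 kcal/mol barrier in free energy (harmonic, 1 atm) above the separated molecules at ωB97M-V/def2-TZVP//B3LYP-D3(BJ)/ma-def2-SVP (with p functions on hydrogen) in a conductor-like polarizable continuum model of acetonitrile. Going from electronic energy to free energy (harmonic, 1 atm) at B3LYP-D3(BJ)/ma-def2-SVP (with p functions on hydrogen) in a conductor-like polarizable continuum model of acetonitrile raises the barrier, counted from the separated molecules, by 12.9 kcal/mol. The treatment of the low modes then yields a 29.1 kcal/mol barrier in free energy (low modes after Grimme, 1 atm) above the separated molecules at ωB97M-V/def2-TZVP//B3LYP-D3(BJ)/ma-def2-SVP (with p functions on hydrogen) in a conductor-like polarizable continuum model of acetonitrile. The standard state is the last term, and the harmonic treatment comes to a 26.1 kcal/mol barrier in free energy (harmonic, 1 M) above the separated molecules at ωB97M-V/def2-TZVP//B3LYP-D3(BJ)/ma-def2-SVP (with p functions on hydrogen) in a conductor-like polarizable continuum model of acetonitrile. With that standard state the low-mode treatment stands at a 27.2 kcal/mol barrier in free energy (low modes after Grimme, 1 M) above the separated molecules at ωB97M-V/def2-TZVP//B3LYP-D3(BJ)/ma-def2-SVP (with p functions on hydrogen) in a conductor-like polarizable continuum model of acetonitrile.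

Every barrier so far counts from the separated molecules. The reactant end of the path offers a second starting point, the complex of the two partners. This zero carries an 18.3 kcal/mol barrier in electronic energy above the complex of the two partners at ωB97M-V/def2-TZVP//B3LYP-D3(BJ)/ma-def2-SVP (with p functions on hydrogen) in a conductor-like polarizable continuum model of acetonitrile. For the free energy, the same zero carries a 20.6 kcal/mol barrier in free energy (harmonic, 1 M) above the complex of the two partners at ωB97M-V/def2-TZVP//B3LYP-D3(BJ)/ma-def2-SVP (with p functions on hydrogen) in a conductor-like polarizable continuum model of acetonitrile.

The path ends in the sulfonium cation `CC(=O)C[S@@+](C)CC1OCCO1` and the anion `[Br-]`. The step has a reaction energy in electronic energy between the separate, relaxed molecules of the two sides at ωB97M-V/def2-TZVP//B3LYP-D3(BJ)/ma-def2-SVP (with p functions on hydrogen) in a conductor-like polarizable continuum model of acetonitrile that comes to -6.5 kcal/mol. The blind forecast of -8.0 kcal/mol for the reaction energy in electronic energy between the separate, relaxed molecules of the two sides at ωB97M-V/def2-TZVP//B3LYP-D3(BJ)/ma-def2-SVP (with p functions on hydrogen) in a conductor-like polarizable continuum model of acetonitrile lies 1.5 kcal/mol under the calculated value and counts as a hit. The step also has a reaction energy in electronic energy between the minima at the two ends of the path at ωB97M-V/def2-TZVP//B3LYP-D3(BJ)/ma-def2-SVP (with p functions on hydrogen) in a conductor-like polarizable continuum model of acetonitrile that comes to -7.7 kcal/mol. The step further shows a reaction energy in electronic energy between the minima at the two ends of the path at B3LYP-D3(BJ)/ma-def2-SVP (with p functions on hydrogen) in a conductor-like polarizable continuum model of acetonitrile that comes to -7.2 kcal/mol.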